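I have two bonds to make in `C=C[N:1]=[N+:7]=[N-:5].C1CC[C:4](=[CH2:2])C1>>C=C[N:1]1[N:7]=[N:5][CH2:2][C:4]12CCCC2`: N1-C4 and N5-C2. No bond breaks outright. N1-N7 drops to a single bond, and C4-C2 drops to a single bond. As drawn, from left to right, this step is a 1,3-dipolar cycloaddition of an azide to an alkene.

I read the atoms one by one. N1 carries the vinyl group, and N5 is the terminal nitrogen of the azide. C2 is the methylene end of the alkene, and C4 is a member of the cyclopentane ring. So N1 bonds to the ring carbon, and N5 bonds to the methylene end. In the product C4 belongs to two rings.

At the saddle point the reacting atoms form a ring of five atoms. That saddle point and the minima on both sides were optimised at B3LYP-D3(BJ)/def2-SVP. I keep those geometries and treat every other level as a single point on them.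

Three questions now. How high is the barrier at the level of the optimisation? What do B3LYP/6-31G(d) and ωB97X-D/def2-SVP give on those structures? How large is the shift at each?

I need a convention before any number: unless something else is named, an energy here is an electronic energy at B3LYP-D3(BJ)/def2-SVP in the gas phase, and a barrier is counted from the separated molecules. I start with the level of the optimisation. The calculation gives a barrier of 13.6 kcal/mol in electronic energy above the separated molecules at B3LYP-D3(BJ)/def2-SVP in the gas phase. The next single point comes to a barrier of 19.6 kcal/mol in electronic energy above the separated molecules at B3LYP/6-31G(d)//B3LYP-D3(BJ)/def2-SVP in the gas phase. The remaining one yields a barrier of 18.1 kcal/mol in electronic energy above the separated molecules at ωB97X-D/def2-SVP//B3LYP-D3(BJ)/def2-SVP in the gas phase.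

Now the far end of the step, the product against the two reactants. I begin again with the level of the optimisation, which has a -29.5 kcal/mol reaction energy in electronic energy between the separate, relaxed molecules of the two sides at B3LYP-D3(BJ)/def2-SVP in the gas phase. The next single point has a -23.2 kcal/mol reaction energy in electronic energy between the separate, relaxed molecules of the two sides at B3LYP/6-31G(d)//B3LYP-D3(BJ)/def2-SVP in the gas phase. The remaining one has a -36.4 kcal/mol reaction energy in electronic energy between the separate, relaxed molecules of the two sides at ωB97X-D/def2-SVP//B3LYP-D3(BJ)/def2-SVP in the gas phase.

Back to the barrier, and to the shifts, in the same order. From B3LYP-D3(BJ)/def2-SVP to B3LYP/6-31G(d)//B3LYP-D3(BJ)/def2-SVP the barrier, counted from the separated molecules, rises by 6.0 kcal/mol; both barriers are in electronic energy in the gas phase. I take the remaining single point in the same way: from B3LYP-D3(BJ)/def2-SVP to ωB97X-D/def2-SVP//B3LYP-D3(BJ)/def2-SVP the barrier, counted from the separated molecules, rises by 4.5 kcal/mol; both barriers are in electronic energy in the gas phase.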